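What barrier does the step `CC(=O)[N-:1][N+:3](C)=[CH2:2].N#CC[CH:9]=[CH2:7]>>CC(=O)[N:1]1[N:3](C)[CH2:2][CH2:7][C@H:9]1CC#N` have, and what margin belongs to a further step of its class? As drawn, from left to right, this step is a 1,3-dipolar cycloaddition of an azomethine imine to an alkene. Two bonds form, C2-C7 and N1-C9, and none breaks. C2-N3 drops to a single bond, and C7-C9 drops to a single bond. The azomethine imine `CC(=O)[N-:1][N+:3](C)=[CH2:2]` has C2 as an unsubstituted methylene end, doubly bonded to N3, which bears a methyl group and the formal positive charge. N1, joined to N3, bears an acetyl group and the formal negative charge. The alkene `N#CC[CH:9]=[CH2:7]` has a terminal methylene carbon, C7, doubly bonded to C9, and C9 bears one hydrogen and a cyanomethyl group. The product `CC(=O)[N:1]1[C@H:9](CC#N)[CH2:7][CH2:2][N:3]1C` is neutral and contains a new ring of five atoms, closed by the two new bonds. In it, N1 and N3 each carry three single bonds, C2 and C7 are methylene carbons, and C9 is a stereocentre bearing N1, C7, hydrogen and the cyanomethyl group. The two barriers are taken from the separated molecules; one level serves throughout, B3LYP-D3(BJ)/def2-SVP in the gas phase, for geometries and harmonic frequencies too; in this class two molecules meet at the saddle point. The path computed for this step runs through the endo saddle point, though the exo one is lower in energy. At absolute zero the vibrations still hold energy, the zero-point energy; its change up to the saddle point corrects the electronic barrier. This step has an electronic barrier of 4.8 kcal/mol; with zero-point energy it stands at 6.5 kcal/mol: a correction of +1.7 kcal/mol. 101 steps of the class are counted: their median correction is +1.5 kcal/mol, and four of five run from +1.2 kcal/mol to +1.7 kcal/mol; this step's correction lies at the upper end of that range. With only the electronic barrier of a further step in hand: add 1.5 kcal/mol, keep 0.3 kcal/mol as margin; at least four of five counted steps lay inside. For this step the sum is 6.3 kcal/mol, the computed barrier 6.5 kcal/mol: a gap of 0.2 kcal/mol, inside the margin.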